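The bonds to be made in `CC(=O)[C:2](C)=[N+:1]=[N-:3].COC[C:6]#[N:7]>>COC[C:6]1=[N:7][N:3]=[N:1][C@@:2]1(C)C(C)=O` are C2-C6 and N3-N7. The step drawn here, read from left to right, is a 1,3-dipolar cycloaddition of a diazo compound to a cyano group. The diazo compound `CC(=O)[C:2](C)=[N+:1]=[N-:3]` carries its diazo unit on C2, and that carbon also bears a methyl group and an acetyl group. The chain runs from C2 through N1, which has the formal positive charge, to the terminal N3, which has the formal negative charge. The partner `COC[C:6]#[N:7]` has a cyano group, C6 triple-bonded to N7, and C6 bears a methoxymethyl group. C2-C6 joins the carbon of the diazo unit to the cyano carbon, and N3-N7 joins the terminal nitrogen to the cyano nitrogen. Nothing is drawn as breaking outright: C2-N1 drops to a single bond, and C6-N7 drops to a double bond. The product `COC[C:6]1=[N:7][N:3]=[N:1][C@@:2]1(C)C(C)=O` has a new five-membered ring of C2, C6, N7, N3 and N1, with no formal charges. In it C2 is a saturated stereocentre holding the methyl and acetyl groups, and C6 holds the methoxymethyl group. Both barriers count from the separated molecules, at B3LYP-D3(BJ)/def2-SVP in the gas phase, with geometries and harmonic frequencies of that level; in this class two molecules meet at the saddle point. The zero-point energy is the vibrational energy left at absolute zero; the saddle point's share less the starting point's is added to the electronic barrier. In electronic energy the barrier is 18.4 kcal/mol, with zero-point energy 19.5 kcal/mol: this step's correction comes to +1.1 kcal/mol. A median correction of +1.4 kcal/mol comes from 57 counted steps of the class; the range +0.9 kcal/mol to +1.8 kcal/mol covers four of five; the step told here lies inside that range. To estimate a further step of this class, add 1.4 kcal/mol to its electronic barrier and expect to be within 0.5 kcal/mol, as for at least four in five counted steps. For this step the sum is 19.8 kcal/mol, the computed barrier 19.5 kcal/mol: a gap of 0.3 kcal/mol, inside the margin.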